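`C/[N+:5]([CH2-:4])=[CH:1]\C#N.C[CH:3]=[CH2:9]>>C[N:5]1[CH2:4][C@@H:3](C)[CH2:9][C@@H:1]1C#N`

`C/[N+:5]([CH2-:4])=[CH:1]\C#N.CO[CH:3]=[CH2:9]>>CO[C@@H:3]1[CH2:4][N:5](C)[C@@H:1](C#N)[CH2:9]1`

The pair shown is made of two reactions of a single class: from left to right as drawn, a 1,3-dipolar cycloaddition of an azomethine ylide to an alkene each time.

The single change between the two structures lies on C3: the methyl member carries a methyl group there, the methoxy member a methoxy group, bound to C3 through its oxygen. The left-hand side of each reaction holds two molecules. One is the same in both members: a chain of C4, N5 and C1, with a formal negative charge on the methylene carbon C4, a formal positive charge on N5, a double bond from N5 to C1, a methyl group on N5 and a cyano group on C1. The other is the alkene, in which C3 is double-bonded to the methylene end C9 and bears the changed group. The right-hand side of each reaction holds one neutral molecule with a five-membered ring of N5, C4, C3, C9 and C1. For both members, two bonds form: C1-C9 and C4-C3. C9-C3 drops to a single bond, the double bond from the nitrogen to C1 is a single bond in the ring, and the two formal charges are gone. The changed group stands on C3 on each side, an atom whose bonds change: an alkene carbon on the left, a ring carbon bound to C4 and C9 on the right. C9 stands between C3 and C1.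

Which member has the lower, that is the more negative, reaction energy is said only for differences above 1.0 kcal/mol; structures are not part of the comparison: reactants and products are those optimised at B3LYP-D3(BJ)/def2-SVP for both levels; for both members the reaction energy is taken between the separate, relaxed molecules of the two sides, right-hand side less left-hand side; gas phase and electronic energy are common to the four reaction energies.

The reaction energies at B3LYP-D3(BJ)/def2-SVP are -56.7 kcal/mol (the methyl member) and -53.0 kcal/mol (the methoxy member): a difference of 3.7 kcal/mol, and the methyl member lies lower.

The methyl member's reaction energy at ωB97M-V/def2-TZVP amounts to -64.1 kcal/mol, the methoxy member's to -61.3 kcal/mol: a difference of 2.8 kcal/mol, and the methyl member lies lower.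

Run the methoxy member's reaction forwards and the methyl member's backwards, on paper: the energy of that exchange is the methoxy member's reaction energy less the methyl member's.

The shifts from B3LYP-D3(BJ)/def2-SVP to ωB97M-V/def2-TZVP are -7.4 kcal/mol (the methyl member) and -8.3 kcal/mol (the methoxy member): the difference goes from +3.7 kcal/mol to +2.8 kcal/mol, a change of 0.9 kcal/mol.

For this class the count runs over 381 pairs, which draw on 354 reactions: signs aside, the median is 6.8 kcal/mol for a reaction energy's shift and 0.6 kcal/mol for a difference's change, and 1.3 kcal/mol bounds the change in eight pairs out of ten; for the 298 pairs that can be ranked at B3LYP-D3(BJ)/def2-SVP, the ranking at ωB97M-V/def2-TZVP is the same in 265, reversed in 1 and too close to call in 32; this pair is part of that count.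

If a further pair from the class is to be judged, no correction is applied: the difference at B3LYP-D3(BJ)/def2-SVP is taken over at ωB97M-V/def2-TZVP, and eight times out of ten that misses by 1.3 kcal/mol or less; the lower member stays the lower in 265 of 298 pairs that can be ranked; for a single reaction energy the median shift is 6.8 kcal/mol, two times the difference's 0.6 kcal/mol or more; the counts compare one setting with the other and give no verdict on either level.

This pair: a change of 0.9 kcal/mol in the difference, within the 1.3 kcal/mol that covers eight pairs in ten; at B3LYP-D3(BJ)/def2-SVP as at ωB97M-V/def2-TZVP, the lower reaction energy belongs to the methyl member.

How often such an estimate holds was counted on some computed cases of the class; for further cases it may hold less often.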